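`CO[C+]([CH:7]=[CH2:2])[C:6](F)=[CH2:9]`

Three groups sit on the cationic carbon of the reactant: a methoxy group, a vinyl arm made of C7 and its methylene end C2, and a second arm whose inner carbon C6 carries fluorine and whose methylene end is C9. The reaction as drawn is `CO[C+]([CH:7]=[CH2:2])[C:6](F)=[CH2:9]>>COC1=[C:6](F)[CH2:9][CH2:2][CH+:7]1`. As drawn, from left to right, this step is a 4 pi electrocyclic ring closure of a pentadienyl cation.

The reactant is an open chain of five carbons, in the sequence C2, C7, the central carbon, C6, C9, with the formal positive charge drawn at the centre of that chain. The methoxy oxygen is bonded directly to the central carbon, which bears no hydrogen. C7 stands next to the centre on one side and carries one hydrogen; C6 stands next to the centre on the other side and carries fluorine. C2 and C9, the chain ends, are both unsubstituted methylene carbons, each joined by a double bond to its neighbour. The fluorine thus stands on the neighbour of C9, and the neighbour of C2 bears hydrogen.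

The one new bond joins the two chain ends: C2-C9 forms. C2-C7 drops to a single bond, and C6-C9 drops to a single bond. The bonds to the methoxy oxygen and to fluorine stay in place, and no hydrogen changes its carbon. The product `COC1=[C:6](F)[CH2:9][CH2:2][CH+:7]1` is a five-membered carbon ring closed by C2-C9: C2 and C9 are now adjacent ring methylene groups, a double bond joins the methoxy-bearing carbon to C6, and the formal positive charge stands on C7.

On geometries from B3LYP-D3(BJ)/def2-SVP throughout: electronic energies in the gas phase, with barriers from the reactant at its lowest located minimum. This step's barrier reads 20.9 kcal/mol at B3LYP/def2-SVP and 19.8 kcal/mol at B3LYP-D3(BJ)/def2-SVP, a move by -1.1 kcal/mol. For that change the class's median is -1.3 kcal/mol over 188 steps computed alike; eight of ten lie between -2.4 kcal/mol and -0.2 kcal/mol; this step lies inside that span. For a next step of this class computed alike: add the class's median to the barrier at B3LYP/def2-SVP and allow for 1.1 kcal/mol: in eight of ten or more of these steps the sum lay that near the barrier at B3LYP-D3(BJ)/def2-SVP. This step's own sum, 19.6 kcal/mol, misses its barrier at B3LYP-D3(BJ)/def2-SVP by 0.2 kcal/mol: within the allowance; with nothing added the two barriers lie 1.1 kcal/mol apart; this step is itself among the 188 steps counted.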